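What lay before the forecaster was the drawing alone: the two structures, the bonds that change, the method and the medium. Hidden from it were all the numbers of the calculation, every energy, every distance and every bond order. The reaction as drawn is `C[N:2]=[C:8]=[N:10]c1ccoc1.C[C:4](=[O:6])[OH:9]>>C/[N:2]=[C:8](/[NH:10]c1ccoc1)[O:6][C:4](C)=[O:9]`. The step drawn here, read from left to right, is an addition of a carboxylic acid to a carbodiimide over a ring of six, giving the O-acylisourea. Partner A is `C[N:2]=[C:8]=[N:10]c1ccoc1`, which bears N2, C8 and N10, and partner B is `C[C:4](=[O:6])[OH:9]`, which bears H9, C4, O6 and O9.

In partner A, the central carbon C8 is doubly bonded to two nitrogens. N2 carries a methyl group, and N10 carries the furyl ring. In partner B, C4 carries a methyl group, O6 is the carbonyl oxygen, and O9 is the hydroxyl oxygen that bears H9. The drawing demands three changes at the reacting atoms: N10-H9 forms, C8-O6 forms and O9-H9 breaks. The double bonds shift as well: N10-C8 drops to a single bond, O6-C4 drops to a single bond, and C4-O9 rises to a double bond. N2-C8 is drawn as a double bond on both sides.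

The forecaster reasoned that the bond formation and the proton relay would run as one cyclic, concerted motion. The forecaster argued that no charged intermediate would need to be built up. The forecaster reasoned that a barrier in free energy would carry an entropic cost on top of the electronic barrier. That cost was thought to come from bringing two molecules into a tightly ordered ring. For the geometry, the forecaster reasoned that the proton would be only partly transferred at the saddle point. O9-H9 should be stretched yet still largely intact, and N10-H9 should still be some way from a normal bond. The forecaster concluded that a partly formed carbon-oxygen bond and a proton in transit would make the transition state central.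

The account of the calculation can begin at the acid. Partner B enters with an O9-H9 distance of 1.00 Å at the reactant end of the path. The optimised structure shows an O9-H9 distance of 1.26 Å at the transition state. The forecast of 1.12 Å for O9-H9 was 0.14 Å too short. On the receiving nitrogen, the calculation finds an N10-H9 distance of 1.22 Å. The forecast of 1.45 Å for N10-H9 was 0.23 Å too long. The proton's new bond settles at an N10-H9 distance of 1.02 Å at the product end of the path. The new carbon-oxygen bond shows a C8-O6 distance of 2.02 Å at the transition state and a C8-O6 distance of 1.42 Å at the product end of the path.

Distances are one measure of these changes, and bond orders are another. Bond orders are Wiberg bond orders in the IAO basis, at B3LYP-D3(BJ)/def2-SVP. The two bonds to the proton show a bond order of 0.49 for N10-H9 at the transition state and a bond order of 0.37 for O9-H9. The bond order of C8-O6 at the transition state, 0.28, is smaller than that of N10-H9, 0.49. Around C4, the calculation has a bond order of 1.41 for C4-O9 at the transition state and a bond order of 1.46 for O6-C4. Around C8, it has a bond order of 1.44 for N10-C8 and a bond order of 2.08 for N2-C8.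

How far has each bond come? N10-H9 has made 53% of its change in bond order, and O9-H9 has made 53% of its change in bond order. At the transition state, O9-H9 and N10-H9 are about equally far along, and along the path N10-H9 and O9-H9 change together. C8-O6 has made 30% of its change in bond order at the transition state. At the transition state, N10-H9 is further along than C8-O6, and at the transition state, O9-H9 is further along than C8-O6. The three forming and breaking bonds have made 46% of their change in bond order on average at the transition state, with a synchronicity of 0.83 at the transition state. The path has a single stage. The blind forecast that the transition state would be central holds: the transition state is central.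

The energetic side of the step comes next. Energies are given in free energy (harmonic, 1 atm) at ωB97M-V/def2-TZVP//B3LYP-D3(BJ)/def2-SVP in the gas phase, unless something else is named, and a barrier is counted from the separated molecules. The frontier orbitals of the separated molecules open this account. Partner A has the HOMO of partner A at -5.9 eV at B3LYP-D3(BJ)/def2-SVP and the LUMO of partner A at -0.2 eV at B3LYP-D3(BJ)/def2-SVP. Partner B has the HOMO of partner B at -7.6 eV at B3LYP-D3(BJ)/def2-SVP and the LUMO of partner B at 0.2 eV at B3LYP-D3(BJ)/def2-SVP. The gap from the HOMO of partner A to the LUMO of partner B at B3LYP-D3(BJ)/def2-SVP, 6.1 eV, is smaller than the gap from the HOMO of partner B to the LUMO of partner A at B3LYP-D3(BJ)/def2-SVP, 7.5 eV.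

Bending each molecule into its shape at the saddle point has a price. The electronic distortion energy of partner A at B3LYP-D3(BJ)/def2-SVP in the gas phase, 17.5 kcal/mol, is smaller than that of partner B, 30.7 kcal/mol. Opposite these costs stands an electronic interaction energy of -46.0 kcal/mol between the two distorted partners at the transition state at B3LYP-D3(BJ)/def2-SVP in the gas phase. The step as a whole comes with a reaction energy in free energy (harmonic, 1 atm) between the separate, relaxed molecules of the two sides at ωB97M-V/def2-TZVP//B3LYP-D3(BJ)/def2-SVP in the gas phase that comes to -2.9 kcal/mol.

That leaves the height of the climb. Counted in electronic energy, the step has a barrier of 2.3 kcal/mol in electronic energy above the separated molecules at B3LYP-D3(BJ)/def2-SVP in the gas phase. In free energy, the calculation arrives at a barrier of 18.3 kcal/mol in free energy (harmonic, 1 atm) above the separated molecules at ωB97M-V/def2-TZVP//B3LYP-D3(BJ)/def2-SVP in the gas phase. The blind forecast of 21.0 kcal/mol for the barrier in free energy (harmonic, 1 atm) above the separated molecules at ωB97M-V/def2-TZVP//B3LYP-D3(BJ)/def2-SVP in the gas phase was 2.7 kcal/mol too high.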